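Look at the drawn reaction, `[cH:9]1[cH:11][n:7][n:5][cH:2][n:3]1.CN(C)[CH:8]=[CH2:6]>>CN(C)[C@@H:8]1[C@@H:2]2[N:5]=[N:7][C@@H:11]([CH:9]=[N:3]2)[CH2:6]1`, and the one substituent on the reacting atoms is the dimethylamino group on C8. The other alkene carbon, C6, is a bare methylene end. The triazine has no substituents at all: C2, C9 and C11 each carry one hydrogen, and N3, N5 and N7 carry none. Its six-membered ring has three nitrogens, and N5 and N7 are bonded to each other. C2 stands between N5 and N3, so it has two nitrogen neighbours. C11 has N7 on one side and C9 on the other, so it has one nitrogen neighbour and one carbon neighbour. C9 is bonded to N3, which closes the ring.

The product tells which atoms react. C8, with its dimethylamino group, ends up bonded to C2, and the methylene carbon C6 ends up bonded to C11. So C2-C8 and C11-C6 are the two new bonds. C2 and C11 are opposite atoms of the ring as drawn, three bonds apart whichever way round you count, so the alkene spans the ring. The product is a bridged bicycle with C2 and C11 as its bridgeheads, linked by three two-atom bridges. One bridge is N5 and N7, joined by a nitrogen-nitrogen double bond. The second is N3 and C9, joined by a carbon-nitrogen double bond. The third is C8 and C6, now a saturated link that carries the dimethylamino group on C8.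

No structure was relaxed in a solvent: each number there rests on single points at the gas-phase geometries and is set against the gas phase; energies are electronic, at B3LYP-D3(BJ)/def2-SVP, the barrier counted from the complex of the two partners; 0.5 kcal/mol or less counts as about the same. The calculation gives the step a barrier of 20.4 kcal/mol in the gas phase. Acetonitrile lowers the barrier by 4.3 kcal/mol in the conductor-like model and lowers it by 3.9 kcal/mol in SMD. Toluene lowers the barrier by 2.2 kcal/mol in the conductor-like model and lowers it by 1.3 kcal/mol in SMD. Acetonitrile leaves the barrier 2.1 kcal/mol below where toluene leaves it, both in the conductor-like model. By charge is meant the IAO charge. The labelled atoms are the triazine atoms C2, N3, N5, N7, C9 and C11 and the alkene carbons C6 and C8, and at them C11-C6 and C2-C8 form, C6-C8, C11-N7, N5-C2, C9-C11 and C2-N3 drop to single bonds, and N7-N5 and C9-N3 rise to double bonds. At the transition state the labelled atoms bear about as much charge, signs aside, as at the reactant end of the path. Of every 100 steps computed alike whose labelled atoms bear about as much charge, signs aside, at the transition state, acetonitrile in the conductor-like model lowers the barrier in 51, leaves it about the same in 33 and raises it in 16: this step is one of the 51 with the lower barrier; in SMD acetonitrile lowers this step's barrier.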